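The forecaster could see two drawn structures, the list of bonds that change and the method to be used; it could see no energy, no distance and no geometry of the saddle point. The starting material is `C#[C:8][O:6]/[CH:3]=[NH+:2]\[C-:9](C)C`. In it C9 carries two methyl groups and a formal negative charge, its neighbour N2 carries the formal positive charge, and the ethynyl group hangs on O6 through C8. The product is `C#[C:8][C:9](C)(C)[NH:2][CH:3]=[O:6]`, a neutral formamide. On the way C9-C8 forms and C8-O6 breaks, so the ethynyl group moves from oxygen to carbon within one molecule.

The forecaster reasoned that the driving force should be large, since it expected the formal charges to vanish and a carbonyl group to appear. It thought that a weak bond to oxygen would be traded for a strong bond between two carbons. The forecaster argued that the attacking carbon would already sit close to its target. From these points it concluded that the transition state should be early. The new bond was expected to be still long there, and the bond to oxygen was expected to be stretched only a short way from its starting value. On the height of the climb, the forecaster judged that substitution at an alkyne carbon should be hard. It thought that the oxygen would be a fair leaving group but no excellent one. The forecaster assumed that the two effects of the methyl groups on C9 would cancel. The barrier was therefore expected to be of middling height.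

Now to what the calculation gives, starting with the geometry. The optimised saddle point has a single imaginary frequency of 456i cm-1, and of the stretching of the two forming and breaking bonds in the imaginary mode, C9-C8 makes up 90%. For the bond being made, the structure shows a C9-C8 distance of 2.31 Å at the transition state, against a C9-C8 distance of 1.48 Å at the product end of the path. On that distance, the blind forecast of 2.15 Å for C9-C8 at the transition state is 0.16 Å shorter than the calculated value.

The bond to oxygen comes next. It starts with a C8-O6 distance of 1.30 Å at the reactant end of the path and reaches a C8-O6 distance of 1.38 Å at the transition state. The forecast of 1.62 Å for C8-O6 is 0.24 Å longer than the calculated value.

Lengths are one way to ask how far the two bonds have come; bond orders are another. A word on definitions: the bond orders are of Wiberg's kind, in the IAO basis and the charges are IAO charges, at B3LYP-D3(BJ)/def2-SVP. The saddle point carries a bond order of 0.25 for C9-C8 at the transition state and a bond order of 0.98 for C8-O6. Put as progress, C9-C8 stands at 24% of its change in bond order, and C8-O6 stands at 14% of its change in bond order. Over both bonds, the two forming and breaking bonds have made 19% of their change in bond order on average. As for the course of the change, along the path the bonds change in one stage. Regarding the position of the saddle point along the path: the blind forecast that the transition state would be early holds: the saddle point is early.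

The charges on the migrating carbon and its new partner can be read at the same two points. The atom C9 carries 0.04 e on C9 at the reactant end of the path and -0.02 e on C9 at the transition state. For the alkyne carbon the values are 0.15 e on C8 at the reactant end of the path and 0.09 e on C8 at the transition state.

That leaves the energies, and a convention for them: unless something else is named, an energy here is an electronic energy at ωB97M-V/def2-TZVP on geometries from B3LYP-D3(BJ)/def2-SVP in the gas phase, and a barrier is counted from the minimum at the reactant end of the path. From end to end the rearrangement comes with a -78.4 kcal/mol reaction energy in electronic energy between the minima at the two ends of the path at ωB97M-V/def2-TZVP//B3LYP-D3(BJ)/def2-SVP in the gas phase. The climb to the saddle point comes out as a barrier of 19.7 kcal/mol in electronic energy above the minimum at the reactant end of the path at ωB97M-V/def2-TZVP//B3LYP-D3(BJ)/def2-SVP in the gas phase. Here the blind forecast of 18.0 kcal/mol for the barrier in electronic energy above the minimum at the reactant end of the path at ωB97M-V/def2-TZVP//B3LYP-D3(BJ)/def2-SVP in the gas phase lies 1.7 kcal/mol under the calculated value and counts as a hit.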